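In `C[CH:3]([OH:2])[CH:4](C)[CH:5]=O` the hydroxyl oxygen O2 sits on C3, which also carries a methyl group and a hydrogen. The neighbouring carbon C4 carries a second methyl group and the aldehyde carbon C5. O2, C3, C4 and C5 are thus linked in an unbroken chain, with O2 at one end and C5 at the other.

The products are `C/[CH:3]=[CH:4]/C` and `O=[CH:5][OH:2]`. Reading the labels across the arrow gives the bond changes. In the acid, O2 is attached to C5, so C5-O2 forms. C5 has left the carbon chain, so C4-C5 breaks. C3 has given up its oxygen, so C3-O2 breaks. What remains between the two methyl-bearing carbons is the alkene: C3-C4 rises to a double bond. The hydrogen on O2 stays on O2, and the aldehyde hydrogen stays on C5. At the saddle point the reacting atoms form a ring of four atoms, made up of O2, C3, C4 and C5.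

The saddle point and the minima on both sides of it were optimised at B3LYP-D3(BJ)/def2-SVP in the gas phase; each of the other levels is a single point on those geometries. Two questions are open. How does the barrier of this step respond when the level is exchanged? And how high is it at each level?

A convention comes before any energy: what follows is electronic energy at B3LYP-D3(BJ)/def2-SVP in the gas phase wherever nothing else is named, with each barrier counted from the minimum at the reactant end of the path.

The shifts are taken with the geometry's own level as the starting point. The level with the same basis set comes at the head of the list: going from B3LYP-D3(BJ)/def2-SVP to B3LYP/def2-SVP//B3LYP-D3(BJ)/def2-SVP, in electronic energy in the gas phase, moves the barrier, counted from the minimum at the reactant end of the path, by 0.1 kcal/mol, which counts as about the same. Next is a level that differs in both parts of its name: going from B3LYP-D3(BJ)/def2-SVP to M06-2X/def2-TZVP//B3LYP-D3(BJ)/def2-SVP, in electronic energy in the gas phase, raises the barrier, counted from the minimum at the reactant end of the path, by 5.6 kcal/mol. For the remaining level, going from B3LYP-D3(BJ)/def2-SVP to ωB97M-V/def2-TZVP//B3LYP-D3(BJ)/def2-SVP, in electronic energy in the gas phase, raises the barrier, counted from the minimum at the reactant end of the path, by 3.5 kcal/mol.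

The barriers themselves are set out in the same order of levels. In full, on the geometries optimised at B3LYP-D3(BJ)/def2-SVP, the saddle point's and those of the minima on both sides, the barrier in electronic energy above the minimum at the reactant end of the path in the gas phase comes to 54.7 kcal/mol at B3LYP-D3(BJ)/def2-SVP, 54.6 kcal/mol at B3LYP/def2-SVP, 60.3 kcal/mol at M06-2X/def2-TZVP and 58.2 kcal/mol at ωB97M-V/def2-TZVP.

The reaction energies form a separate matter, since they concern the two ends of the path alone. The optimisation level yields a reaction energy of -1.4 kcal/mol in electronic energy between the minima at the two ends of the path at B3LYP-D3(BJ)/def2-SVP in the gas phase. The single point with the same basis set has a reaction energy of -3.2 kcal/mol in electronic energy between the minima at the two ends of the path at B3LYP/def2-SVP//B3LYP-D3(BJ)/def2-SVP in the gas phase. The third level in the list returns a reaction energy of 0.5 kcal/mol in electronic energy between the minima at the two ends of the path at M06-2X/def2-TZVP//B3LYP-D3(BJ)/def2-SVP in the gas phase. The list closes with a reaction energy of 0.6 kcal/mol in electronic energy between the minima at the two ends of the path at ωB97M-V/def2-TZVP//B3LYP-D3(BJ)/def2-SVP in the gas phase.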